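`COC(=O)C[N+:4](=[CH2:8])[O-:3].CO[CH:2]=[CH2:9]`

The question is what exchanging the methoxy group on C2 of the alkene for a methyl group does to the barrier of a nitrone cycloaddition. The methoxy member is drawn as `COC(=O)C[N+:4](=[CH2:8])[O-:3].CO[CH:2]=[CH2:9]>>COC(=O)C[N:4]1[CH2:8][C@H:2](OC)[CH2:9][O:3]1`. The methyl member has the same nitrone, `[CH2:8]=[N+:4]([O-:3])CC(=O)OC`, and takes `[CH2:9]=[CH:2]C` in place of `[CH2:9]=[CH:2]OC`. In the nitrone, C8 is a methylene end doubly bonded to N4, which bears a formal positive charge, and O3 bears a formal negative charge. The ester group sits on the carbon attached to N4. In the alkene, C2 bears the varied group and C9 is the unsubstituted methylene end. C8-C2 forms and O3-C9 forms, so two bonds form and a five-membered ring closes. C8-N4 drops to a single bond, and C2-C9 drops to a single bond. The change sits directly on an atom that gains a bond.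

The forecaster reasoned that the ester-bearing substituent would make this nitrone an electrophilic partner. It reasoned that the filled orbital of the alkene would therefore matter most. The forecaster judged methyl to be a weak donor and methoxy a much stronger one. The stronger donor should narrow the orbital gap to the nitrone. The methoxy member should therefore have the lower barrier by a clear gap.

The level is ωB97M-V/def2-TZVP//B3LYP-D3(BJ)/def2-SVP in the gas phase, the energies are given in electronic energy and a barrier is counted from the separated molecules, unless something else is named. On the direction of the change, the blind forecast that the methoxy member would have the lower barrier does not hold: the barrier in electronic energy above the separated molecules at ωB97M-V/def2-TZVP//B3LYP-D3(BJ)/def2-SVP in the gas phase for the methyl member, 14.2 kcal/mol, is lower than that for the methoxy member, 16.6 kcal/mol. The blind forecast of 3.0 kcal/mol for the gap by which the methoxy member would lie below the other, both barriers taken in electronic energy above the separated molecules at ωB97M-V/def2-TZVP//B3LYP-D3(BJ)/def2-SVP in the gas phase, came out 5.4 kcal/mol too large. In the calculation, the barrier in electronic energy above the separated molecules at ωB97M-V/def2-TZVP//B3LYP-D3(BJ)/def2-SVP in the gas phase of the methyl member lies 2.4 kcal/mol below that of the methoxy member.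

What do the two transition states look like? Charges are IAO charges and bond orders are Wiberg bond orders in the IAO basis, at B3LYP-D3(BJ)/def2-SVP. Each transition state is endo, and in each the reacting atoms form a ring of five atoms. The atom that carries the change is the place to begin: the charge on C2 at the transition state of the methyl member, -0.16 e, is more negative than that at the transition state of the methoxy member, 0.02 e. Across the forming bond C8-C2 stands C8 with a charge of -0.21 e at the transition state of the methoxy member, beside C8 with a charge of -0.19 e at the transition state of the methyl member. The terminal alkene carbon comes next, with C9 with a charge of -0.26 e at the transition state of the methoxy member, beside C9 with a charge of -0.24 e at the transition state of the methyl member. As for the forming bonds C8-C2 and O3-C9, the two members are about the same in the mean share of their change in bond order that the two forming bonds have made, the charge on O3 and the synchronicity, all at the transition state. On the position along the path, the transition state is early in both members.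

The step ends at the five-membered ring, and the reaction energy in electronic energy between the separate, relaxed molecules of the two sides at ωB97M-V/def2-TZVP//B3LYP-D3(BJ)/def2-SVP in the gas phase for the methyl member, -35.2 kcal/mol, is lower than that for the methoxy member, -32.9 kcal/mol. Finally, the barrier in electronic energy above the separated molecules at B3LYP-D3(BJ)/def2-SVP in the gas phase for the methoxy member, 10.1 kcal/mol, is higher than that for the methyl member, 8.5 kcal/mol.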